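Which end of the azide bonds to the alkene carbon that carries the propyl chain? I start from the structures. `N#CC[N:5]=[N+:3]=[N-:1]` is the azide. N5 carries the cyanomethyl group, N3 stands in the middle, and N1 is the terminal nitrogen. `[CH2:6]=[CH:2]CCC` is the alkene. C2 carries the propyl chain, and C6 is a methylene end. Two bonds must form, one at each end of the azide, so a ring of five atoms closes. That leaves two ways to pair the atoms, and I write both down.

One way pairs N5 with C6 and N1 with C2: `N#CC[N:5]=[N+:3]=[N-:1].CCC[CH:2]=[CH2:6]>>CCC[C@@H:2]1[N:1]=[N:3][N:5](CC#N)[CH2:6]1`. It gives `CCC[C@H:2]1[CH2:6][N:5](CC#N)[N:3]=[N:1]1`, with C2 bonded to N1. I call this the substituted carbon at terminal nitrogen path. The other way pairs N5 with C2 and N1 with C6: `N#CC[N:5]=[N+:3]=[N-:1].CCC[CH:2]=[CH2:6]>>CCC[C@@H:2]1[N:5](CC#N)[N:3]=[N:1][CH2:6]1`. It gives `CCC[C@H:2]1[CH2:6][N:1]=[N:3][N:5]1CC#N`, with C2 bonded to N5. I call this the substituted carbon at substituted nitrogen path. In both, N5-N3 drops to a single bond and C2-C6 drops to a single bond.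

Three questions stay open. How do the two new bonds compare at each transition state? How high is each barrier? Can I name one path over the other?

Before I touch the saddle points, I fix the terms: charges are IAO charges and bond orders are Wiberg bond orders in the IAO basis, at B3LYP-D3(BJ)/def2-SVP. Each path goes through a transition state in which the reacting atoms form a ring of five atoms. I take the pairing with C2 on N1 now. Do its two forming bonds differ in length? In the optimised structure, N5-C6 at the transition state of the substituted carbon at terminal nitrogen path, 2.19 Å, and N1-C2, 2.17 Å, are about the same. Now the pairing with C2 on N5, and the same question. Here N5-C2 at the transition state of the substituted carbon at substituted nitrogen path, 2.22 Å, is longer than N1-C6, 2.13 Å.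

Next I need the energies, both counted from one common zero. For all of them, the level is ωB97M-V/def2-TZVP//B3LYP-D3(BJ)/def2-SVP in the gas phase and the energies are given in electronic energy, unless something else is named; a barrier is counted from the separated molecules. Now the two barriers. The barrier in electronic energy above the separated molecules at ωB97M-V/def2-TZVP//B3LYP-D3(BJ)/def2-SVP in the gas phase on the substituted carbon at substituted nitrogen path, 17.6 kcal/mol, and that on the substituted carbon at terminal nitrogen path, 17.6 kcal/mol, are about the same. How wide is the gap? The barrier in electronic energy above the separated molecules at ωB97M-V/def2-TZVP//B3LYP-D3(BJ)/def2-SVP in the gas phase of the substituted carbon at terminal nitrogen path and that of the substituted carbon at substituted nitrogen path lie 0.0 kcal/mol apart, which counts as about the same. Can I name one path over the other? The substituted carbon at substituted nitrogen path and the substituted carbon at terminal nitrogen path lie too close to name a winner.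

I turn to the transition states themselves, one question at a time. Where do they stand along the way from the reactants to the products? The transition state is early in both paths. What about the two azide ends? The calculation has it that the two paths are about the same in the charge on N5 and the charge on N1, all at the transition state. And the alkene carbons? With C2 on N1, I read a charge of -0.26 e on C6 at the transition state of the substituted carbon at terminal nitrogen path and a charge of -0.12 e on C2. With C2 on N5, I read a charge of -0.07 e on C2 at the transition state of the substituted carbon at substituted nitrogen path and a charge of -0.30 e on C6.

Now the far side of each barrier, the two ring products. The reaction energy in electronic energy between the separate, relaxed molecules of the two sides at ωB97M-V/def2-TZVP//B3LYP-D3(BJ)/def2-SVP in the gas phase on the substituted carbon at substituted nitrogen path, -35.3 kcal/mol, and that on the substituted carbon at terminal nitrogen path, -35.2 kcal/mol, are about the same.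

One check remains, on the method behind the geometries. I compare the two barriers once more. The barrier in electronic energy above the separated molecules at B3LYP-D3(BJ)/def2-SVP in the gas phase on the substituted carbon at substituted nitrogen path, 11.3 kcal/mol, and that on the substituted carbon at terminal nitrogen path, 11.7 kcal/mol, are about the same.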